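Take the chain of three nitrogens in `CCOC(=O)[N-:7]/[N+:8](C)=[N:9]/C` and read what stands on each atom. N7, at one end, carries the ethoxycarbonyl group, joined through its carbonyl carbon, and a formal negative charge. N8, in the middle, carries a methyl group and a formal positive charge. N9, at the other end, carries a methyl group as well and is joined to N8 by a double bond. The partner is acetylene, `[CH:6]#[CH:3]`, with one hydrogen on C6, one on C3 and a triple bond between them. Both carbons carry hydrogen, so the labels alone tell them apart.

Which atoms meet? Here is the whole reaction as drawn: `CCOC(=O)[N-:7]/[N+:8](C)=[N:9]/C.[CH:6]#[CH:3]>>CCOC(=O)[N:7]1[N:8](C)[N:9](C)[CH:6]=[CH:3]1`. Each end of the nitrogen chain finds a carbon. How many bonds form? Two: N9-C6 forms and N7-C3 forms, in the same step. N8 takes no new bond to carbon. What gives way? N9-N8 drops to a single bond, and C6-C3 drops to a double bond.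

Now look at the product. You have a five-membered ring of three nitrogens and two carbons, with the carbon-carbon double bond opposite the central nitrogen. Count the bonds at each ring nitrogen: three single bonds apiece, and the formal charges of the chain are gone.

How high is the saddle point between these two ends? Energies are electronic, at B3LYP-D3(BJ)/def2-SVP; the barrier is counted from the complex of the two partners; each number in a solvent rests on single points at the gas-phase geometries and is set against the gas phase; 0.5 kcal/mol or less counts as about the same. For this step the calculation arrives at a barrier of 13.7 kcal/mol in the gas phase. In acetonitrile the conductor-like model raises the barrier by 2.0 kcal/mol and SMD raises it by 1.4 kcal/mol. The ethoxycarbonyl group stands on N7 on both sides of the arrow. In toluene the conductor-like model raises the barrier by 1.1 kcal/mol and SMD raises it by 0.3 kcal/mol: the second counts as about the same as in the gas phase. N8 and N9 likewise keep their methyl groups on both sides. In the conductor-like model the barrier comes out 0.9 kcal/mol higher in acetonitrile than in toluene. The charges are IAO charges. The labelled atoms are the three chain nitrogens N7, N8 and N9 and the two acetylene carbons C6 and C3; at them N9-C6 and N7-C3 form, N9-N8 drops to a single bond and C6-C3 drops to a double bond. Signs aside, the labelled atoms bear 0.26 e less charge at the transition state than at the reactant end of the path. Take 100 steps computed alike whose labelled atoms bear over 0.10 e less charge, signs aside, at the transition state: acetonitrile in the conductor-like model lowers the barrier in 31 of them, leaves it about the same in 35 and raises it in 34; this step is among the 34 with the higher barrier; in SMD acetonitrile raises this step's barrier.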